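The forecaster could see the structures, the bonds that change, the level and the medium, and it could see no number of the calculation.

The step as drawn is `Fc1cccc([C@@H:3]([CH3:9])[O:4][CH:8]=[O:1])c1>>Fc1cccc([CH:3]=[CH2:9])c1.[O:4]=[CH:8][OH:1]`. The step drawn here, read from left to right, is an ester pyrolysis (syn elimination of an acid from a carboxylic or carbonic ester).

On the left, C3 carries the aryl ring, the methyl carbon C9 and the ester oxygen O4. O4 is joined to C8, and C8 bears the carbonyl oxygen O1. A fluorine stands meta on the ring. In the drawing, H9-O1 forms, H9-C9 breaks and C3-O4 breaks. At the transition state the reacting atoms form a ring of six atoms, which runs through C3, O4, C8, O1, H9 and C9.

How high should the barrier be? The forecaster reasoned that a carbon-oxygen bond and a carbon-hydrogen bond would have to break while their replacements were only partly formed. It reasoned that the aryl ring should stabilise positive charge building at C3 and conjugate with the developing double bond. It judged that the meta fluorine would work slightly against this. The forecaster thought that a less basic carbonyl oxygen in a formate should add a little to the barrier. The forecaster concluded that the balance would lie somewhat below the barrier of an unactivated secondary alkyl ester.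

What should the transition state look like? The forecaster expected the carbon-oxygen cleavage to run ahead of the proton transfer. It pictured C3-O4 well on the way to breaking and H9 about midway between C9 and O1. The forecaster concluded that the transition state would be central.

How high is the climb in the calculation? What follows is electronic energy at ωB97M-V/def2-TZVP on geometries from B3LYP-D3(BJ)/def2-SVP in the gas phase wherever nothing else is named, with each barrier counted from the minimum at the reactant end of the path. The calculation finds a barrier in electronic energy above the minimum at the reactant end of the path at ωB97M-V/def2-TZVP//B3LYP-D3(BJ)/def2-SVP in the gas phase that comes to 47.1 kcal/mol. The blind forecast of 42.0 kcal/mol for the barrier in electronic energy above the minimum at the reactant end of the path at ωB97M-V/def2-TZVP//B3LYP-D3(BJ)/def2-SVP in the gas phase was 5.1 kcal/mol too low.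

What lies along the way, and what does the whole step cost? The path has a single stage. Across the step the computed path has a 9.4 kcal/mol reaction energy in electronic energy between the minima at the two ends of the path at ωB97M-V/def2-TZVP//B3LYP-D3(BJ)/def2-SVP in the gas phase.

Where does H9 stand at the transition state? The new bond ends as H9-O1 at 0.98 Å at the product end of the path. The optimised structure has H9-O1 at 1.40 Å at the transition state. The forecast of 1.30 Å for H9-O1 was 0.10 Å too short, which counts as a hit. On the carbon side, the path begins with H9-C9 at 1.10 Å at the reactant end of the path, and the optimised structure has H9-C9 at 1.26 Å at the transition state.

And the carbon-oxygen bond at C3? In the calculation the path opens with C3-O4 at 1.46 Å at the reactant end of the path, and the optimised structure has C3-O4 at 2.17 Å at the transition state. The forecast of 2.00 Å for C3-O4 was 0.17 Å too short.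

What do the bonds look like in electronic terms at that point? By bond order is meant the Wiberg bond order in the IAO basis, by charge the IAO charge, at B3LYP-D3(BJ)/def2-SVP. The bond order of H9-C9 at the transition state, 0.54, is larger than that of C3-O4, 0.26, and the forming bond shows a bond order of 0.30 for H9-O1 at the transition state. Within the ring the computed structure has a bond order of 1.31 for C9-C3, a bond order of 1.50 for O4-C8 and a bond order of 1.46 for C8-O1.

What happens to the charges on the atoms in transit? The transferring hydrogen shows a charge of 0.15 e on H9 at the reactant end of the path and a charge of 0.26 e on H9 at the transition state. The departing oxygen shows a charge of -0.35 e on O4 at the reactant end of the path and a charge of -0.50 e on O4 at the transition state.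

Where, then, does the transition state stand on the path? H9-O1 has covered 37% of the way to its product bond order, and H9-C9 has covered 44% of the way to its product bond order. C3-O4 has covered 71% of the way to its product bond order. At the transition state, C3-O4 is further along than H9-C9, and at the transition state, C3-O4 is further along than H9-O1. On average the three forming and breaking bonds stand at 51% of their change in bond order at the transition state. The step shows a synchronicity of 0.80 at the transition state. As to the place of this structure between the two ends, the blind forecast that the transition state would be central holds: this is a central transition state.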